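Read the drawings before anything else. `C[C:5]#[N+:6][S-:9]` has a methyl group on C5, and `N#CC[C:5]#[N+:6][S-:9]` has a cyanomethyl group on that atom. The chain C5, N6, S9 is the same in both, with a formal plus on N6 and a formal minus on S9. The other molecule is `[CH2:7]=[C:3](C=O)CC` in both members: C3 bears an ethyl group and an aldehyde group, and C7 is a bare methylene end. The labelled step for the methyl member is `C[C:5]#[N+:6][S-:9].CC[C:3](C=O)=[CH2:7]>>CC[C@:3]1(C=O)[S:9][N:6]=[C:5](C)[CH2:7]1`. Two bonds form, C5-C7 and S9-C3. C7-C3 drops to a single bond, and C5-N6 goes from triple to double as drawn. The product is a five-membered ring with sulfur and nitrogen side by side.

So the one change sits right on an atom that gains a bond: C5, the carbon of the new bond C5-C7. The cyano group stands one carbon away from C5, with a methylene in between. C3 and C7 carry the same groups in both members.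

From the structures alone the forecaster reasoned that the aldehyde group on C3 would make the alkene electron-poor. It reasoned that the filled orbital of the C5, N6, S9 unit would meet the empty orbital of the alkene. The forecaster thought a methyl group would donate weakly and bring the two orbitals closer. The forecaster argued that a cyano group would pull density out through the methylene and widen the orbital gap. It expected the electronic effect to set the gap and the methylene to weaken that effect. The forecaster concluded that the methyl member would have the lower barrier.

Barriers are counted from the separated molecules; unless something else is named they are given in electronic energy, in the gas phase, at ωB97M-V/def2-TZVP//B3LYP-D3(BJ)/def2-SVP. On the direction of the substituent effect, the blind forecast that the methyl member would have the lower barrier does not hold: the barrier in electronic energy above the separated molecules at ωB97M-V/def2-TZVP//B3LYP-D3(BJ)/def2-SVP in the gas phase for the methyl member, 7.9 kcal/mol, is higher than that for the cyanomethyl member, 4.7 kcal/mol. As for the size, the blind forecast of 1.5 kcal/mol for the gap by which the methyl member would lie below the other, both barriers taken in electronic energy above the separated molecules at ωB97M-V/def2-TZVP//B3LYP-D3(BJ)/def2-SVP in the gas phase, came out 4.7 kcal/mol too large. Side by side, the barrier in electronic energy above the separated molecules at ωB97M-V/def2-TZVP//B3LYP-D3(BJ)/def2-SVP in the gas phase of the methyl member lies 3.2 kcal/mol above that of the cyanomethyl member.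

On to the transition states; by bond order is meant the Wiberg bond order in the IAO basis, by charge the IAO charge, at B3LYP-D3(BJ)/def2-SVP. The group stands on C5. The next bond to ask about is C5-C7, then S9-C3. The two members are about the same in the share of its change in bond order that C5-C7 has made, the share of its change in bond order that S9-C3 has made, the charge on S9, the charge on C7 and the charge on C3, all at the transition state. The transition state is early in both members. The atom that carries the group comes out as C5 with a charge of 0.14 e at the transition state of the methyl member, beside C5 with a charge of 0.12 e at the transition state of the cyanomethyl member.

At the product end of the step, the reaction energy in electronic energy between the separate, relaxed molecules of the two sides at ωB97M-V/def2-TZVP//B3LYP-D3(BJ)/def2-SVP in the gas phase for the methyl member, -48.7 kcal/mol, is higher than that for the cyanomethyl member, -57.4 kcal/mol. Back to the barriers once more, the barrier in electronic energy above the separated molecules at B3LYP-D3(BJ)/def2-SVP in the gas phase for the cyanomethyl member, -0.5 kcal/mol, is lower than that for the methyl member, 2.2 kcal/mol.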